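`Cl[C:9]([CH:8]=[CH2:4])=[CH2:5].O=C1C=C(Br)C(=O)[CH:7]=[CH:2]1>>O=C1C=C(Br)C(=O)[C@@H:7]2[CH2:4][CH:8]=[C:9](Cl)[CH2:5][C@H:2]12`

`FC(F)(F)[C:9]([CH:8]=[CH2:4])=[CH2:5].O=C1C=C(Br)C(=O)[CH:7]=[CH:2]1>>O=C1C=C(Br)C(=O)[C@H:7]2[CH2:4][CH:8]=[C:9](C(F)(F)F)[CH2:5][C@@H:2]12`

As drawn, from left to right, either reaction is a Diels-Alder reaction.

Both the chloro member and the trifluoromethyl member use the same dienophile, bromobenzoquinone: a six-membered ring with two carbonyl groups and two carbon-carbon double bonds. The double bond that reacts is C7-C2, with a hydrogen on each carbon. The bromine sits on the other double bond, and that part of the ring stays as it is. The diene in each member is a chain of four carbons, C4, C8, C9 and C5, with methylene ends at C4 and C5.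

Two bonds form, the same in each member: C4-C7 and C5-C2. No bond breaks as drawn. C7-C2, C4-C8 and C9-C5 each drop to a single bond, and C8-C9 rises to a double bond. Both reactions are taken in the endo arrangement.

The one group that differs sits on C9: a chlorine atom in the chloro member, a trifluoromethyl group in the trifluoromethyl member. C9 is an inner carbon of the diene and forms no new bond to the dienophile. It stands next to C5, which forms the new bond to C2.

Each product has a new six-membered carbon ring, made of C7, C4, C8, C9, C5 and C2, fused to the old quinone ring along C7-C2. The new ring holds one double bond, C8-C9, with the chlorine or the trifluoromethyl group still on C9. The old ring keeps both carbonyl groups and the bromine-bearing double bond.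

No lower barrier is named where the two lie within 1.0 kcal/mol; the geometries come from B3LYP-D3(BJ)/def2-SVP for both levels; every barrier below is an electronic energy in the gas phase; for either member a barrier is the height above the separated molecules.

The barriers at B3LYP-D3(BJ)/def2-SVP are 5.8 kcal/mol for the chloro member and 4.5 kcal/mol for the trifluoromethyl member; the trifluoromethyl member's is the lower by 1.3 kcal/mol.

At ωB97M-V/def2-TZVP the barrier is 13.0 kcal/mol for the chloro member and 11.7 kcal/mol for the trifluoromethyl member; between the two lies a gap of 1.3 kcal/mol, the trifluoromethyl member being the lower.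

From B3LYP-D3(BJ)/def2-SVP to ωB97M-V/def2-TZVP the chloro member's barrier moves by +7.2 kcal/mol and the trifluoromethyl member's by +7.2 kcal/mol: taken as the trifluoromethyl member's barrier less the chloro member's, the gap is -1.3 kcal/mol before the change and after, the same to the tenth.

Over 3,504 counted pairs, made of 3,747 reactions of this class, a single barrier moves by a median of 6.8 kcal/mol, the gap of a pair by a median of 0.4 kcal/mol, signs left aside; eight of ten gaps stay within 0.8 kcal/mol; the order that is called at B3LYP-D3(BJ)/def2-SVP, in 2,050 pairs, stands at ωB97M-V/def2-TZVP in 1,708, is turned round in 3 and is too close to call in 339; the count takes in this pair too.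

If a further pair of this class is in question, the gap at B3LYP-D3(BJ)/def2-SVP stands for the gap at ωB97M-V/def2-TZVP, give or take 0.8 kcal/mol in eight cases of ten; a single barrier is another matter: its median move, 6.8 kcal/mol, is at least twice the gap's, 0.4 kcal/mol; none of these numbers says how accurate either level is.

The gap of this pair moves by 0.0 kcal/mol, which lies within the 0.8 kcal/mol that covers eight cases of ten; the order of the two holds, with the trifluoromethyl member the lower at B3LYP-D3(BJ)/def2-SVP as at ωB97M-V/def2-TZVP.

How often such an estimate holds was counted on some computed cases of the class; for further cases it may hold less often.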